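At the transition state of this step, which of the changing bonds has really got going: the new one to carbon, or the two at the hydrogen?

The step as drawn: `c1coc([C:3](c2ncco2)=[O+:9][O-:4])n1.C[NH:6]C>>C[N:6](C)[C:3](c1ncco1)(c1ncco1)[O:9][OH:4]`. The step drawn here, read from left to right, is an addition of an N-H bond across a carbonyl oxide. Partner A is `[O-:4][O+:9]=[C:3](c1ncco1)c1ncco1`, which bears C3, O4 and O9, and partner B is `C[NH:6]C`, which bears H6 and N6.

Reading the drawing for my own sake: C3 carries two five-membered rings, each with one oxygen and one nitrogen, and each joined through its ring carbon between those two atoms. C3 also has a double bond to O9, which bears the formal plus, and O4 hangs on O9 with the formal minus. N6 carries two methyl groups and H6. Three drawn changes matter: C3-N6 forms, O4-H6 forms, N6-H6 breaks. C3-O9 drops to a single bond. Open questions: which partner hands over electrons, and does H6 travel to O4 while N6 closes on C3?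

Electrons, then. Going by the frontier orbitals, the gap from the HOMO of partner A to the LUMO of partner B at B3LYP-D3(BJ)/def2-SVP, 7.8 eV, is larger than the gap from the HOMO of partner B to the LUMO of partner A at B3LYP-D3(BJ)/def2-SVP, 2.6 eV. Charges are IAO charges and bond orders are Wiberg bond orders in the IAO basis, at B3LYP-D3(BJ)/def2-SVP. In the charges, partner B has given up 0.26 e of charge at the transition state. The nitrogen shows -0.36 e on N6 at the reactant end of the path against -0.26 e on N6 at the transition state. Where does the charge land? The terminal oxygen shows -0.42 e on O4 at the reactant end of the path against -0.50 e on O4 at the transition state.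

Now the geometry of the saddle point. The optimised structure has lengths of 2.18 Å for C3-N6 and 1.96 Å for O4-H6 and 1.03 Å for N6-H6. The bond to hydrogen starts out with N6-H6 measuring 1.02 Å at the reactant end of the path.

How far has each bond come? C3-N6 stands at 25% of its change in bond order at the transition state. On the hydrogen side, O4-H6 stands at 6% of its change in bond order, and N6-H6 stands at 7% of its change in bond order. C3-N6 is further along than N6-H6 at the transition state. This is an early transition state.

How high is the climb, and where does the step end? The level is ωB97M-V/def2-TZVP//B3LYP-D3(BJ)/def2-SVP in the gas phase, the energies are given in electronic energy and a barrier is counted from the complex of the two partners, unless something else is named. For the climb, the calculation gives a barrier that comes to -1.3 kcal/mol in electronic energy above the complex of the two partners at ωB97M-V/def2-TZVP//B3LYP-D3(BJ)/def2-SVP in the gas phase. The step closes with a -41.8 kcal/mol reaction energy in electronic energy between the minima at the two ends of the path at ωB97M-V/def2-TZVP//B3LYP-D3(BJ)/def2-SVP in the gas phase.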